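How far apart do the two calculations put the barrier of this step, and what do I allow for on a next step of its kind?

Start with what the drawing shows, in `C=CC[C@@H]1C[C@@H:4]2[CH:7]=[N:6][C@@:3]1(C)[N:9]=[N:2]2>>C=CC[C@@H]1C[CH:4]=[CH:7][N:6]=[C:3]1C.[N:2]#[N:9]`: the bridgehead C3 carries a methyl group, the ring carbon next to C3 carries an allyl group, and the other bridgehead, C4, carries one hydrogen, with a ring methylene next to it.

As drawn, from left to right, this step is a retro-Diels-Alder loss of dinitrogen from the bicyclic adduct of an azine and an alkene.

In the reactant, three bridges of two atoms each join C3 and C4. One is N9 and N2, doubly bonded to each other, with N9 on C3 and N2 on C4. Another is N6 and C7, also doubly bonded, with N6 on C3 and C7 on C4. The third is the pair of saturated ring carbons. Two bonds break, C3-N9 and N2-C4, and N9-N2 rises to a triple bond as N9 and N2 leave as dinitrogen. What remains is a six-membered ring with N6 as its one nitrogen: C7-N6 drops to a single bond, while C3-N6 and C4-C7 each rise to a double bond. C3 now bears its methyl group on a carbon-nitrogen double bond, and C4 and C7 bear one hydrogen each.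

Electronic energies in the gas phase, barriers from the reactant at its lowest located minimum; both levels on geometries from B3LYP-D3(BJ)/def2-SVP.

This step's barrier reads 7.2 kcal/mol at B3LYP-D3(BJ)/def2-SVP and 10.1 kcal/mol at ωB97M-V/def2-TZVP, a move by +2.9 kcal/mol.

Among the 376 steps of its class computed alike the median move is +3.3 kcal/mol; between +2.8 kcal/mol and +3.8 kcal/mol lie eight of ten: this step lies inside that span.

A next step of this class computed alike: its barrier at B3LYP-D3(BJ)/def2-SVP plus the class's median, give or take 0.5 kcal/mol, is what to expect at ωB97M-V/def2-TZVP: it held in eight of ten or more of these steps.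

On this step itself the barrier at B3LYP-D3(BJ)/def2-SVP lies 2.9 kcal/mol from the one at ωB97M-V/def2-TZVP; the median added brings it to 10.5 kcal/mol, 0.4 kcal/mol away: within the allowance.

This step is itself among the 376 steps counted.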